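Here is the step, `C[C@@:8]1([C:2](=O)c2c(F)c(F)c(F)c(F)c2F)[CH:1]=[CH:4][CH:5]=[CH:7]1>>C[C:8]1=[CH:7][CH:5]=[CH:4][C@H:1]1[C:2](=O)c1c(F)c(F)c(F)c(F)c1F`, and you begin with the bonds to be made and broken: C2-C1 forms and C2-C8 breaks.

The step drawn here, read from left to right, is a [1,5]-sigmatropic shift of an acyl group around a cyclopentadiene ring.

What is the reactant? Walk round the ring by its labels and you meet C8, C1, C4, C5 and C7: five carbons, closed into a five-membered ring. Which of them is the saturated one? That is C8, and it carries two groups: a methyl group and the carbonyl carbon C2. The other four ring carbons each carry one hydrogen. C1-C4 and C5-C7 are the two double bonds of the ring, and the single bond C4-C5 joins them.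

What sits on C2? It bears the carbonyl oxygen and a benzene ring with five fluorine atoms, one on every free position of that ring. Together, C2 and these groups make up the acyl group of the step.

Where does the acyl group go? C8 has two ring neighbours, C1 and C7, and each bears a hydrogen. The labels take C2 from C8 to C1, and C7 stays free of it.

Now read the product the same way. The ring still has five carbons, and reactant and product are isomers. C1 is now the saturated ring carbon, and it carries its hydrogen and C2. C8 keeps its methyl group and stays bonded to C1 and C7.

What happens to the double bonds? You can follow them round the ring. C8-C7 rises to a double bond. C4-C5 rises to a double bond. C1-C4 drops to a single bond. C5-C7 drops to a single bond. The product therefore has its two ring double bonds at new positions, and the methyl group now stands on a doubly bonded carbon. C8 has a stereo mark in the reactant only because the labels tell its two identical ring branches apart, but C1 is a true stereocentre in the product.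

The acyl group stays whole through the step, with its carbonyl oxygen and its five fluorine atoms in place.

Counted from the minimum at the reactant end of the path, the energies are electronic, at B3LYP-D3(BJ)/def2-SVP in the gas phase; how far a bond has come is measured by the share made of its change in Wiberg bond order from end to end of the path.

This step's barrier is 18.1 kcal/mol and its reaction energy -2.4 kcal/mol.

The saddle point has C2-C1 at 1.83 Å (bond order 0.48) and C2-C8 at 1.83 Å (bond order 0.48).

49%: so far, on the mean, the two forming and breaking bonds have come at the saddle point; over 97 steps of the class, computed alike, the median is 50%, and the middle eight tenths run from 48% to 52%: this step lies at the lower edge of that span, within a point of its end.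

Up to a reaction energy of -1.7 kcal/mol, their median, these steps make up the half with the lower reaction energies, with saddle points at a median of 49%; the other half at 50%: within a point of each other: in this class the two halves do not part; this step is of the half with the lower reaction energies.

Beside two other classes computed alike, from the most downhill on, each with its median reaction energy and the median of how far the bonds have come at its saddle points: a diimide reduction of an alkene, 229 steps: -71.4 kcal/mol, 21%; an electrocyclic ring opening of a cyclobutene, 210 steps: -9.5 kcal/mol, 45%; this step's class, 97 steps: -1.7 kcal/mol, 50%.

A next step of this step's class has 2 points to allow for around the class's median: eight of ten or more of its steps keep within that.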